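The forecaster could see the structures and the bonds that change, and it could see no number of any calculation. The reaction as drawn is `Cl[C@@H](C(F)(Cl)F)c1cc(Nc2[nH][c:9]([O-:2])c3-c(n2)ncn3)ccc1.C[CH2:8][Br:7]>>N(c1cc(ccc1)[C@@H](Cl)C(F)(F)Cl)c1[nH][c:9]([O:2][CH2:8]C)c2ncnc-2n1.[Br-:7]`. The step is an SN2 attack on an alkyl halide by an aryloxide.

What can be read off the drawing? The substrate is an anion with its formal negative charge on O2, and O2 is bonded to C9 of a fused ring system. In bromoethane C8 carries Br7 and a methyl group. O2-C8 forms and C8-Br7 breaks.

What has to be known beyond that is how much the step costs and how long the two bonds are at the saddle point. The forecaster pictured O2 approaching C8 from the back of the C8-Br7 bond. The forecaster judged O2 a weaker nucleophile than a simple alkoxide because its charge would spread through C9 into the ring system. It thought the methyl group on C8 would raise the barrier slightly over that of a methyl halide. The forecaster expected the attraction between ion and dipole to keep the electronic energy of the transition state a little above that of the separated partners. Joining two molecules should then add a free-energy cost on top. To picture the geometry the forecaster reasoned from the stabilized anion and bromide's good leaving ability. The forecaster expected O2-C8 to stay longer than a normal ether bond, and it expected C8-Br7 to stretch beyond its length in bromoethane.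

Now the numbers, and the first question is what they rest on. Energies and structures rest on the neural network potential OrbMol v2. Gas-phase free energy (low modes after Grimme, 298 K, 1 atm) is meant, measured from the separate molecules, except where stated.

How high is the saddle point? The calculation gives a barrier of 24.8 kcal/mol. The blind forecast of 16.0 kcal/mol for the barrier turned out 8.8 kcal/mol too low. The path started from a single initial conformer.

And the balance between the two sides? The step carries a 25.2 kcal/mol reaction energy, between the separate, relaxed molecules of the two sides.

What bonding is present at the transition state? Charges and Wiberg bond orders stem from GFN2-xTB. The computed structure shows an O2-C8 bond order of 0.31 in the transition structure and a C8-Br7 bond order of 0.51. The bond from O2 into the ring stands at an O2-C9 bond order of 1.41.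

Has charge moved between the partners? The substrate has given up charge at the transition state, and the bromoethane has taken up charge at the transition state.

That leaves the distances, each of which needs a reference. For the breaking bond the reference comes from bromoethane, with C8-Br7 measuring 1.97 Å at the path's start. The saddle point has C8-Br7 measuring 2.48 Å at the saddle. The forecast of 2.36 Å for C8-Br7 lay 0.12 Å too short.

For the forming bond the reference comes from the product, with an O2-C8 distance of 1.45 Å at the end of the path. The saddle point has an O2-C8 distance of 2.03 Å at the saddle. The forecast of 1.99 Å for O2-C8 lay 0.04 Å too short. The potential mimics ωB97M-V with def2-TZVPD.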